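What can be read off the drawing before any energy is asked for? The reactant `Clc1ccccc1[C:8](/[CH:6]=[CH:1]\[CH:7]=[CH2:4])=[CH2:5]` is an open chain of six carbons running C5, C8, C6, C1, C7, C4. C8 bears the chlorophenyl group, with the chlorine on the ring carbon next to the point of attachment. C4 and C5 are methylene ends. The product `Clc1ccccc1[C:8]1=[CH:6][CH:1]=[CH:7][CH2:4][CH2:5]1` has a six-membered carbon ring beside the aryl ring. C4-C5 forms. C4-C7, C1-C6 and C8-C5 each drop to a single bond, while C7-C1 and C6-C8 each rise to a double bond.

How high should the climb be, and what should the closure release? The forecaster reasoned that an aryl group on an internal carbon would conjugate with the open chain and with the closed ring alike, so that its effect on either energy should be small. It thought the chlorine would change hardly anything. The forecaster assumed that the cis central double bond would bring the two ends near each other at only the usual cost of folding. The closure was expected to be downhill, since a sigma bond would replace a pi bond, and the forecaster argued that aryl conjugation in the open form should take something away from that release.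

Which number is meant by the barrier? A convention has to be fixed: what follows is electronic energy at ωB97M-V/def2-TZVP on geometries from B3LYP-D3(BJ)/def2-SVP in the gas phase wherever nothing else is named, with each barrier counted from the reactant at its lowest located minimum. For the saddle point the calculation finds a barrier of 28.3 kcal/mol in electronic energy above the reactant at its lowest located minimum at ωB97M-V/def2-TZVP//B3LYP-D3(BJ)/def2-SVP in the gas phase. The blind forecast of 29.0 kcal/mol for the barrier in electronic energy above the reactant at its lowest located minimum at ωB97M-V/def2-TZVP//B3LYP-D3(BJ)/def2-SVP in the gas phase lies 0.7 kcal/mol over the calculated value and counts as a hit. On the energy of the closure itself, the blind forecast of -12.0 kcal/mol for the reaction energy in electronic energy between the separate, relaxed molecules of the two sides at ωB97M-V/def2-TZVP//B3LYP-D3(BJ)/def2-SVP in the gas phase lies 10.4 kcal/mol over the calculated value.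

What does the kind of energy do to the count? With vibrations at their zero point included, going from electronic energy to electronic energy with zero-point energy at B3LYP-D3(BJ)/def2-SVP in the gas phase moves the barrier, counted from the reactant at its lowest located minimum, by 0.1 kcal/mol, which counts as about the same. One kind further, going from electronic energy to enthalpy at B3LYP-D3(BJ)/def2-SVP in the gas phase moves the barrier, counted from the reactant at its lowest located minimum, by 0.8 kcal/mol, which counts as about the same. The free energy of activation is the free energy of the saddle point minus that of the reactant, thermal and entropic terms included, and it is the quantity that enters a rate expression. In its harmonic form the computed value is a barrier of 29.2 kcal/mol in free energy (harmonic, 1 atm) above the reactant at its lowest located minimum at ωB97M-V/def2-TZVP//B3LYP-D3(BJ)/def2-SVP in the gas phase. With the other treatment of the low modes and the other standard state, the same saddle point has a barrier of 28.9 kcal/mol in free energy (low modes after Grimme, 1 M) above the reactant at its lowest located minimum at ωB97M-V/def2-TZVP//B3LYP-D3(BJ)/def2-SVP in the gas phase.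

And from where is the count taken? Followed back from the saddle point, the path ends in a minimum of its own, and from there the optimised structures give a barrier of 22.3 kcal/mol in electronic energy above the minimum at the reactant end of the path at ωB97M-V/def2-TZVP//B3LYP-D3(BJ)/def2-SVP in the gas phase.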